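`CC[C@@:6]1(c2ccccc2OC)[CH2:7][C:8](=O)[O:3]1>>CC[C:6](c1ccccc1OC)=[O:3].O=[C:8]=[CH2:7]`

`CC[C@:6]1(C2OCCO2)[CH2:7][C:8](=O)[O:3]1>>CC[C:6](C1OCCO1)=[O:3].O=[C:8]=[CH2:7]`

The two reactions shown share their class: either one, taken from left to right as drawn, is a [2+2] cycloreversion of a beta-lactone to a ketene and a carbonyl compound.

The single change between the two structures is the group on C6: a 2-methoxyphenyl group in the 2-methoxyphenyl member, a 1,3-dioxolan-2-yl group in the 1,3-dioxolan-2-yl member. Each left-hand side is one molecule with a four-membered ring. That ring runs C6, C7, C8, O3 and back to C6; C7 is the ring methylene, C8 the carbonyl carbon, and C6 bears an ethyl group next to the changed group. Each right-hand side is two molecules. One is ketene, identical in both members, made of C7, C8 and the carbonyl oxygen on C8. The other is a ketone with C6 as its carbonyl carbon and O3 as its oxygen. The bond changes read alike for both members. C7-C6 breaks. O3-C8 breaks. C6-O3 rises to a double bond. C7-C8 rises to a double bond. Note for later: on both sides the changed group sits directly on C6, an atom whose bonds change, and ketene holds none of it.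

The four numbers rest on the structures optimised at B3LYP-D3(BJ)/def2-SVP, on which the harmonic frequencies are computed at the same level; reaction energies are ranked with their signs, the more negative being the lower, and not ranked at 1.0 kcal/mol or less apart; the level B3LYP-D3(BJ)/def2-SVP and the gas phase are common to the four reaction energies; right-hand side less left-hand side, taken between the separate, relaxed molecules of the two sides: that is either member's reaction energy; each free energy is that of ideal gases at 1 atm and 298.15 K; one molecule ends as two in both reactions: translation and rotation are gained at the cost of vibration, a gain of entropy that the free energy counts and the electronic energy does not. In electronic energy the 2-methoxyphenyl member shows a reaction energy of 28.5 kcal/mol, the 1,3-dioxolan-2-yl member one of 33.3 kcal/mol, so that the 2-methoxyphenyl member lies 4.8 kcal/mol lower. In free energy, 10.9 kcal/mol is computed as the reaction energy of the 2-methoxyphenyl member, 14.5 kcal/mol as that of the 1,3-dioxolan-2-yl member; the 2-methoxyphenyl member's reaction energy is the lower of the two, by 3.6 kcal/mol. The difference, the 1,3-dioxolan-2-yl member's reaction energy less the 2-methoxyphenyl member's, is what a formal exchange would cost or give: the 1,3-dioxolan-2-yl member's reaction forwards together with the 2-methoxyphenyl member's backwards. The step from electronic energy to free energy changes the reaction energy of the 2-methoxyphenyl member by -17.6 kcal/mol and that of the 1,3-dioxolan-2-yl member by -18.8 kcal/mol; that takes the difference from +4.8 kcal/mol to +3.6 kcal/mol: a change of 1.2 kcal/mol. From 138 reactions of this class 170 pairs were formed and counted: 0.6 kcal/mol is the median size of a difference's change, 17.6 kcal/mol that of a reaction energy's shift; in eight pairs out of ten the change is 1.1 kcal/mol or less; of 136 pairs with a lower member in electronic energy, that member is still the lower in free energy in 124, the other one in none, and the call is too close in 12; this pair was itself counted for the class. Given a further pair from this class, the difference in electronic energy serves as the estimate in free energy, to within 1.1 kcal/mol eight times out of ten; the ranking is kept in 124 of 136 ranked pairs; a difference changes by 0.6 kcal/mol in the median, a reaction energy on its own shifts by 17.6 kcal/mol: at least twice as much; the accuracy of the harmonic treatment is not what these counts test. In this pair the difference changes by 1.2 kcal/mol, outside the rule's 1.1 kcal/mol; the 2-methoxyphenyl member stays the lower member, in electronic energy and in free energy.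

How often such an estimate holds was counted on some computed cases of the class; for further cases it may hold less often.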